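Start with the groups around the reacting atoms in this reaction: `C[N+:9]([C-:1](c1cccc(C(F)(F)F)c1)[CH:7]=[CH2:2])=[CH2:3]>>C[N:9]1[C:1](c2cccc(C(F)(F)F)c2)=[CH:7][CH2:2][CH2:3]1`. As drawn, from left to right, this step is a 1,5-electrocyclisation of a C-vinyl azomethine ylide.

What do you see on the left? N9 carries a methyl group and a formal positive charge, and it stands between two carbons. One is C3, a methylene end joined to N9 by a double bond. The other is C1, which bears the formal negative charge. What else sits on C1? Two substituents: an aromatic ring with a trifluoromethyl group at its meta position, and a vinyl group made of C7 and C2. C7 bears one hydrogen, and C2 is a second methylene end. Now trace the chain from one methylene end to the other: C3, N9, C1, C7, C2. You have five atoms in a row, with a methylene carbon at each end.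

Which bonds change? C3-C2 forms, joining the two ends of that chain. No bond breaks. C1-C7 rises to a double bond, N9-C3 drops to a single bond, and C7-C2 drops to a single bond. Do any hydrogens change place? None do: C2, C3 and C7 each hold the hydrogens they started with.

What stands on the right? You get a five-membered ring of N9, C1, C7, C2 and C3, and both formal charges are gone. N9 is a neutral ring nitrogen with its methyl group, C1 bears the aromatic ring and a double bond to C7, and C2 and C3 are ring methylene carbons.

The geometries come from B3LYP-D3(BJ)/def2-SVP; the barriers, electronic energies in the gas phase, count from the reactant at its lowest located minimum. 11.1 kcal/mol at B3LYP-D3(BJ)/def2-SVP, 11.5 kcal/mol at B3LYP-D3(BJ)/def2-TZVP: this step's barrier moves by +0.4 kcal/mol between the two. That move has a median of +0.5 kcal/mol in its class (93 steps computed alike) and runs from +0.3 kcal/mol to +1.0 kcal/mol in eight of ten: this step lies inside that span. The class's median move, +0.5 kcal/mol, is small: what counts on a next step of this class computed alike is the allowance: the barrier at B3LYP-D3(BJ)/def2-SVP with the median added came within 0.5 kcal/mol of the barrier at B3LYP-D3(BJ)/def2-TZVP in eight of ten or more of these steps. This step's own sum, 11.6 kcal/mol, misses its barrier at B3LYP-D3(BJ)/def2-TZVP by 0.1 kcal/mol: within the allowance; taken as it is, the barrier at B3LYP-D3(BJ)/def2-SVP misses that at B3LYP-D3(BJ)/def2-TZVP by 0.4 kcal/mol; this step is itself among the 93 steps counted.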